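`C[N:4]([O:1]N)[C@@H:11](C)[NH2:9]>>C[N:4]([NH2:9])[C@H:11](C)[O:1]N` is the first reaction, and `[H]/[N:2]=[CH:14]/C(=C)[C:12](C)([NH2:10])[CH3:5]>>[H]/[N:10]=[C:12](\C)C(=C)[CH:14]([NH2:2])[CH3:5]` is the second reaction. Of the swap of an amino group and an aminooxy group across a carbon-nitrogen link and the shift of a methyl group paired with a shift of hydrogen along an unsaturated chain, which has the higher barrier, in electronic energy and in free energy, and how does the gap between the two compare from the one kind of energy to the other?

The first reaction starts from a small open chain with seven heavy atoms: three carbon, three nitrogen and one oxygen. No double bond and no ring appears in the drawing. Its hub is N4, a nitrogen atom that carries three groups: a methyl group, the oxygen O1 and the carbon C11. O1 bears a terminal amino group of its own. C11 bears one hydrogen, a methyl group and the amino nitrogen N9. Two bonds break in this step, C11-N9 and N4-O1, and two bonds form, N4-N9 and C11-O1. N9 thereby passes from C11 to N4, and O1 passes from N4 to C11, an exchange of partners across the link between N4 and C11, which is drawn on both sides of the arrow. At the end N4 carries the methyl group, C11 and the amino nitrogen N9, and the new N4-N9 bond joins two nitrogen atoms directly, a link absent from the reactant. C11 now bears O1, and O1 keeps its terminal amino group. Each of the four changing bonds joins two heavy atoms: nitrogen to nitrogen, carbon to oxygen, carbon to nitrogen, nitrogen to oxygen. Every bond to hydrogen in the molecule is drawn unchanged. At the transition state the reacting atoms N4, O1, C11 and N9 form a ring of four atoms.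

The second reaction starts from a branched chain of eight heavy atoms, six carbon and two nitrogen, with two double bonds and no ring. At one end stands the imine group: C14 carries one hydrogen and is double-bonded to N2, which bears a hydrogen too. C14 is joined to a central carbon that bears a terminal methylene group. On its other side that central carbon is joined to C12, a carbon without hydrogen, which carries two methyl groups, one of them C5, and the amino nitrogen N10. One of the two hydrogens on N10 is H10. Two bonds break, C5-C12 and N10-H10, and two bonds form, C14-C5 and N2-H10. C12-N10 rises to a double bond and C14-N2 drops to a single bond. The methyl carbon C5 passes from C12 to C14, and H10 passes from N10 to N2: both travel from the C12 end of the chain to the C14 end. At the end the imine group stands on the other side of the central carbon: N10 is double-bonded to C12, which keeps one methyl group. C14 is now a saturated carbon with one hydrogen, the methyl carbon C5 and an amino group on N2, and that amino group contains H10. The central carbon and its methylene group are drawn unchanged. At the transition state the reacting atoms C14, C5, C12, N10, H10 and N2 form a ring of six atoms, and the central carbon stands outside it.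

Read side by side, the two drawings share several counts. Each has one molecule on the left of the arrow and one on the right, open-chain on both sides. In each, two bonds form and two break, and two groups change their place of attachment. The differences are just as plain to read. The first reaction contains an oxygen atom and no double bond; the second reaction contains no oxygen atom and has two double bonds on each side of the arrow. A carbon-carbon bond changes only in the second reaction, and two bonds change between single and double there alone. The ring of reacting atoms has four members in the first reaction and six in the second. One of those six is a hydrogen atom. Bond by bond, one or more of the bonds that form or break in the second reaction end at a hydrogen atom, in the first reaction none does; both start from one molecule and end as one; the two are paired because their electronic barriers lie within 5.0 kcal/mol, their heavy atoms within three, they share no molecule and are not of one class.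

The level is ωB97M-V/def2-TZVP on geometries from B3LYP-D3(BJ)/def2-SVP in the gas phase throughout; each barrier is counted from the minimum at the reactant end of the path. Temperature 298.15 K; zero-point and thermal terms from a frequency calculation at B3LYP-D3(BJ)/def2-SVP. The first reaction's barrier in kcal/mol: electronic energy 80.2; with zero-point energy 76.4; enthalpy 76.8; free energy (harmonic, 1 atm) 76.2; free energy (low modes after Grimme, 1 M) 76.1. From electronic energy to free energy, the second reaction's barrier in kcal/mol reads 76.0 (electronic energy), 71.0 (zero-point energy added), 71.3 (enthalpy), 70.5 (free energy, harmonic, 1 atm), 70.5 (free energy, low modes after Grimme, 1 M).

Both drawings put a single molecule on each side of the arrow. From 1 atm to 1 M neither free-energy barrier moves: in each reaction one species becomes one saddle point. Apart from the standard state, the last step moves the first reaction's barrier by -0.1 and the second's by 0.0 kcal/mol: the low modes' treatment after Grimme.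

The first reaction's barrier is the higher in both: by 4.2 kcal/mol in electronic energy and by 5.6 kcal/mol in free energy (low modes after Grimme, 1 M), a gap wider by 1.4 kcal/mol. Zero-point energy changes the first reaction's barrier less the second's by +1.2, the step to enthalpy by +0.1, the step to free energy by +0.2 and the last step by -0.1 kcal/mol: +1.4 kcal/mol in all, from +4.2 kcal/mol in electronic energy to +5.6 kcal/mol in free energy (low modes after Grimme, 1 M); a plus raises the first reaction's barrier against the second's. Of the four steps zero-point energy moves the gap most; in 74 of every 100 pairs of this kind (a hydrogen at the changing bonds in one reaction alone; both from one molecule to one) drawn as this one is, computed alike, in which one step leads at all, the same step leads. Adding zero-point energy moves the second reaction's barrier by -5.0 and the first reaction's by -3.8 kcal/mol: the second reaction's step is the lower by 1.2 kcal/mol.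

N10-H10, which breaks, sits in the amino group on C12 of the second reaction, at the end of the chain opposite the imine group. Reaction by reaction, the first reaction has eleven modes above 2,500 cm-1 in the reactant and eleven at the saddle point; the second has twelve and eleven; in both the first count equals the number of bonds to hydrogen atoms; in the second reaction one bond to hydrogen breaks, N10-H10, and one such mode is missing at the saddle point; in the first reaction none breaks and none is missing. Taking the stretches of the bonds to hydrogen apart from everything else, the first reaction's zero-point step has +0.1 from the modes above 2,500 cm-1 and -3.9 kcal/mol from all other modes together, the second's -4.6 and -0.4 kcal/mol: the part of the modes above 2,500 cm-1 is the lower in the second reaction, by 4.7 kcal/mol. For the two reactions as drawn, with H10 shifting from N10 to N2 in the second reaction, in this pair, as in 79 of 100 of its kind, the lower zero-point step is that of the reaction with a hydrogen among the atoms whose bonds form or break; here every pair of the kind is counted, whichever step leads, and only the two zero-point steps are compared. The modes above 2,500 cm-1 are the stretches of the bonds to hydrogen; in the second reaction the hydrogen whose bond breaks has no such stretch at the saddle point, and that stretch's zero-point energy comes off the barrier; the modes above 2,500 cm-1 put 4.7 kcal/mol between the two zero-point steps, and all other modes together take back 3.5 kcal/mol of it.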